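`Fc1ccccc1/[CH:3]=[CH:4]/[CH2:1][Si:7](F)(F)F`

I start with what is drawn. C3 carries a six-membered benzene ring, and that ring has a fluorine on the carbon next to the point of attachment. C3 also holds one hydrogen and is doubly bonded to C4. C4 holds one hydrogen and is singly bonded to C1. C1 is a methylene carbon. Si7 stands on C1 and carries three fluorines. That is the left side. Here is the whole change: `Fc1ccccc1/[CH:3]=[CH:4]/[CH2:1][Si:7](F)(F)F>>Fc1ccccc1[C@H:3]([CH:4]=[CH2:1])[Si:7](F)(F)F`. The step drawn here, read from left to right, is a 1,3-silyl shift of an allylsilane.

Now I read the right side. Si7 stands on C3. C3 now carries four different groups: the ring, Si7, C4 and a hydrogen. C1 is a terminal methylene carbon. I count the hydrogens. C1 keeps two, C4 keeps one, C3 keeps one. So no hydrogen moves. I write down the bond changes. Si7-C3 forms. Si7-C1 breaks. C1-C4 rises to a double bond. C4-C3 drops to a single bond. The ring and the three fluorines on Si7 are drawn alike on both sides. So Si7 trades C1 for C3. That settles the drawing.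

What stays open is where the top of the climb lies and how high it stands. I take these in turn along the path. I fix my terms now. Read every energy as electronic energy at B3LYP-D3(BJ)/def2-SVP in the gas phase unless the sentence names something else, and every barrier as measured from the minimum at the reactant end of the path. As for the bonds, the bond orders are of Wiberg's kind, in the IAO basis and the charges are IAO charges.

I go along the path and look at Si7 with its two carbons, C3 and C1. 25% into the stretch of the path in which the bonds change, the electronic energy at B3LYP-D3(BJ)/def2-SVP in the gas phase stands at 35.6 kcal/mol above the minimum at the reactant end of the path; Si7-C3 is 2.50 Å long (bond order 0.12), Si7-C1 is 1.93 Å long (0.65).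

Now the top of the climb. Where does the transition state lie? The transition state comes at 52% of the stretch of the path in which the bonds change. How high does it stand? The climb to it comes to a barrier of 45.4 kcal/mol in electronic energy above the minimum at the reactant end of the path at B3LYP-D3(BJ)/def2-SVP in the gas phase. Beside that figure stands a barrier of 46.2 kcal/mol in electronic energy above the minimum at the reactant end of the path at ωB97M-V/def2-TZVP//B3LYP-D3(BJ)/def2-SVP in the gas phase. How far have the bond changes come there? Judged by how far the bond changes have come at the transition state, 50% on average (under 40% early, over 60% late), the transition state is central; the per cent of the stretch says where it lies on the way, which is another measure. Along the path the bonds change in one stage.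

I keep my eyes on Si7, C3 and C1. 98% into the stretch of the path in which the bonds change, the electronic energy at B3LYP-D3(BJ)/def2-SVP in the gas phase stands at 22.6 kcal/mol above the minimum at the reactant end of the path; Si7-C3 is 1.89 Å long (bond order 0.75), Si7-C1 is 2.74 Å long (0.06). The point at 98% of that stretch is not the path's end: its energy stands 17.2 kcal/mol above the minimum at the product end of the path. The calculation gives a 5.4 kcal/mol reaction energy in electronic energy between the minima at the two ends of the path at B3LYP-D3(BJ)/def2-SVP in the gas phase.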